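`CC(C)[c:2]1[n:6][n:3](C2CC2)[c:7](=O)[o:1]1`

Let us look first at what sits on the reacting atoms. C2 carries an isopropyl group, N3 carries a cyclopropyl group, and C7 carries the carbonyl oxygen. O1 links C7 back to C2, and N6 links C2 to N3. The ring of the reactant has five atoms. We write the whole step on the board: `CC(C)[c:2]1[n:6][n:3](C2CC2)[c:7](=O)[o:1]1>>CC(C)[C:2]#[N+:6][N-:3]C1CC1.O=[C:7]=[O:1]`. As drawn, from left to right, this step is a loss of carbon dioxide from a 1,3,4-oxadiazol-2(3H)-one to a nitrile imine. Two bonds break, C2-O1 and N3-C7. C7 leaves with both its oxygens, and C2, N6 and N3 remain as an open chain.

What should this cost? From the structures one would expect the delocalized ring to take real energy to break. The forecaster reasoned that the nitrile imine would be a high-energy, charge-separated species. It thought the stability of carbon dioxide would pay part of that bill. It judged that neither the isopropyl group nor the cyclopropyl group would stabilize the product strongly. The forecaster concluded that the electronic reaction energy should be clearly uphill but not drastic. It assumed the saddle point would stretch two strong bonds at once. The forecaster expected the fragments to be only starting to gain their stabilization there. It concluded that the barrier should stand somewhat above the reaction energy.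

Now we fix our ground rules: energies are given in electronic energy at ωB97M-V/def2-TZVP//B3LYP-D3(BJ)/def2-SVP in the gas phase and a barrier is counted from the reactant at its lowest located minimum, unless something else is named. How high is the climb? The calculation gives a barrier of 59.8 kcal/mol in electronic energy above the reactant at its lowest located minimum at ωB97M-V/def2-TZVP//B3LYP-D3(BJ)/def2-SVP in the gas phase. The blind forecast of 38.0 kcal/mol for the barrier in electronic energy above the reactant at its lowest located minimum at ωB97M-V/def2-TZVP//B3LYP-D3(BJ)/def2-SVP in the gas phase came out 21.8 kcal/mol too low.

That number is the bare electronic energy, and the same saddle point carries other numbers in other kinds of energy. Let us take them one at a time. The first correction brings us to a barrier of 56.5 kcal/mol in electronic energy with zero-point energy above the reactant at its lowest located minimum at ωB97M-V/def2-TZVP//B3LYP-D3(BJ)/def2-SVP in the gas phase. Enthalpy comes next, with a barrier of 57.3 kcal/mol in enthalpy above the reactant at its lowest located minimum at ωB97M-V/def2-TZVP//B3LYP-D3(BJ)/def2-SVP in the gas phase. For the free energy we write down a barrier of 54.8 kcal/mol in free energy (harmonic, 1 atm) above the reactant at its lowest located minimum at ωB97M-V/def2-TZVP//B3LYP-D3(BJ)/def2-SVP in the gas phase. Treating the low modes differently gives us a barrier of 55.5 kcal/mol in free energy (low modes after Grimme, 1 atm) above the reactant at its lowest located minimum at ωB97M-V/def2-TZVP//B3LYP-D3(BJ)/def2-SVP in the gas phase. The standard state of a free energy for dissolved species is the reference concentration at which every species is counted, in place of a reference pressure. On that scale the board shows a barrier of 54.8 kcal/mol in free energy (harmonic, 1 M) above the reactant at its lowest located minimum at ωB97M-V/def2-TZVP//B3LYP-D3(BJ)/def2-SVP in the gas phase. With both choices made, we arrive at a barrier of 55.5 kcal/mol in free energy (low modes after Grimme, 1 M) above the reactant at its lowest located minimum at ωB97M-V/def2-TZVP//B3LYP-D3(BJ)/def2-SVP in the gas phase.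

Now we keep the structures and change the method. One set of structures, the saddle point and the minima on both sides as optimised at B3LYP-D3(BJ)/def2-SVP, gives a barrier in electronic energy above the reactant at its lowest located minimum in the gas phase of 54.0 kcal/mol at B3LYP-D3(BJ)/def2-SVP, 55.2 kcal/mol at B3LYP/6-31G(d), 58.7 kcal/mol at PBE0-D3(BJ)/def2-TZVP and 59.8 kcal/mol at ωB97M-V/def2-TZVP. Measured against the level of the geometry, from B3LYP-D3(BJ)/def2-SVP to B3LYP/6-31G(d)//B3LYP-D3(BJ)/def2-SVP the barrier, counted from the reactant at its lowest located minimum, rises by 1.2 kcal/mol; both barriers are in electronic energy in the gas phase. Next to it we set the second comparison: from B3LYP-D3(BJ)/def2-SVP to PBE0-D3(BJ)/def2-TZVP//B3LYP-D3(BJ)/def2-SVP the barrier, counted from the reactant at its lowest located minimum, rises by 4.7 kcal/mol; both barriers are in electronic energy in the gas phase.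

Where does the step lead? The path ends with a reaction energy of 47.7 kcal/mol in electronic energy between the minima at the two ends of the path at ωB97M-V/def2-TZVP//B3LYP-D3(BJ)/def2-SVP in the gas phase. The geometry's own level has a reaction energy of 41.3 kcal/mol in electronic energy between the minima at the two ends of the path at B3LYP-D3(BJ)/def2-SVP in the gas phase. The two molecules apart show a reaction energy of 52.5 kcal/mol in electronic energy between the separate, relaxed molecules of the two sides at ωB97M-V/def2-TZVP//B3LYP-D3(BJ)/def2-SVP in the gas phase. The blind forecast of 14.0 kcal/mol for the reaction energy in electronic energy between the separate, relaxed molecules of the two sides at ωB97M-V/def2-TZVP//B3LYP-D3(BJ)/def2-SVP in the gas phase came out 38.5 kcal/mol too low.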